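Take the structures as drawn: `COC(=O)[N-:8]/[N+:1](C)=[N:5]/C.c1coc([C:7]#[CH:2])c1>>COC(=O)[N:8]1[N:1](C)[N:5](C)[CH:2]=[C:7]1c1ccco1`. In the three-nitrogen chain, N8 carries the ester group and a formal minus charge, N1 carries a methyl group and a formal plus charge, and N5 carries a methyl group. On the alkyne, C7 carries the furan ring and C2 carries a hydrogen. The new bonds are N5-C2 and N8-C7, and a five-membered ring closes through N8, N1, N5, C2 and C7. N5-N1, drawn double, drops to a single bond, and C2-C7, drawn triple, drops to a double bond. As drawn, from left to right, this step is a 1,3-dipolar cycloaddition of an azimine to an alkyne.

What has to be known before anyone quotes a barrier for this step? The origin of the structures, for a start. The saddle point and the minima on both sides were optimised at B3LYP-D3(BJ)/def2-SVP in gas phase, and every other level here is a single point on those structures. Two questions are open: how high is the barrier, and how much does that number change with the level? Unless something else is named, an energy here is an electronic energy at B3LYP-D3(BJ)/def2-SVP in the gas phase, and a barrier is counted from the separated molecules.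

The step has to pass a 5.1 kcal/mol barrier in electronic energy above the separated molecules at B3LYP-D3(BJ)/def2-SVP in the gas phase. As a whole, it comes to a -65.9 kcal/mol reaction energy in electronic energy between the separate, relaxed molecules of the two sides at B3LYP-D3(BJ)/def2-SVP in the gas phase.

What does the dispersion term contribute to that barrier? At B3LYP-D3(BJ)/def2-SVP, in electronic energy, the D3(BJ) dispersion term lowers the barrier, counted from the separated molecules, by 9.7 kcal/mol. The level to check next is B3LYP/def2-SVP, with the basis set kept and the dispersion term taken out. Its single point has a 14.8 kcal/mol barrier in electronic energy above the separated molecules at B3LYP/def2-SVP//B3LYP-D3(BJ)/def2-SVP in the gas phase. For the whole step, the figure is a -57.9 kcal/mol reaction energy in electronic energy between the separate, relaxed molecules of the two sides at B3LYP/def2-SVP//B3LYP-D3(BJ)/def2-SVP in the gas phase.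

And the basis set? Now the dispersion term returns and the basis set changes, which makes the level B3LYP-D3(BJ)/def2-TZVP. The saddle point there carries a 10.8 kcal/mol barrier in electronic energy above the separated molecules at B3LYP-D3(BJ)/def2-TZVP//B3LYP-D3(BJ)/def2-SVP in the gas phase. The step as a whole has a -55.5 kcal/mol reaction energy in electronic energy between the separate, relaxed molecules of the two sides at B3LYP-D3(BJ)/def2-TZVP//B3LYP-D3(BJ)/def2-SVP in the gas phase. How large is the shift against the level of the geometry? In electronic energy in the gas phase, the change from B3LYP-D3(BJ)/def2-SVP to B3LYP-D3(BJ)/def2-TZVP//B3LYP-D3(BJ)/def2-SVP raises the barrier, counted from the separated molecules, by 5.7 kcal/mol.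

Two other functionals remain to be asked, each with this same basis set. The single point at M06-2X/def2-TZVP comes with a 13.9 kcal/mol barrier in electronic energy above the separated molecules at M06-2X/def2-TZVP//B3LYP-D3(BJ)/def2-SVP in the gas phase. For the whole step, it has a -61.2 kcal/mol reaction energy in electronic energy between the separate, relaxed molecules of the two sides at M06-2X/def2-TZVP//B3LYP-D3(BJ)/def2-SVP in the gas phase. What is the shift here? In electronic energy in the gas phase, the change from B3LYP-D3(BJ)/def2-SVP to M06-2X/def2-TZVP//B3LYP-D3(BJ)/def2-SVP raises the barrier, counted from the separated molecules, by 8.8 kcal/mol.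

The last check, on the same structures once again, returns a 13.0 kcal/mol barrier in electronic energy above the separated molecules at ωB97M-V/def2-TZVP//B3LYP-D3(BJ)/def2-SVP in the gas phase. The step as a whole stands at a -63.9 kcal/mol reaction energy in electronic energy between the separate, relaxed molecules of the two sides at ωB97M-V/def2-TZVP//B3LYP-D3(BJ)/def2-SVP in the gas phase. And the shift for this last level? In electronic energy in the gas phase, the change from B3LYP-D3(BJ)/def2-SVP to ωB97M-V/def2-TZVP//B3LYP-D3(BJ)/def2-SVP raises the barrier, counted from the separated molecules, by 7.9 kcal/mol.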